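Each reaction starts from two molecules. One is common to both: `C[C:5](C)=[O+:1][O-:7]`, with two methyl groups on C5, O1 bonded to C5, and O7 at the end of the chain. C5 and O7 are the atoms that take up new bonds. The other molecule is an amine, and here the two reactions part. In `N#CCC[NH2:2]` the nitrogen N2 bears two hydrogens, one of them H2, and a methylene carbon, and that methylene carbon carries a cyanomethyl group. In `C1CC1C[NH2:2]` N2 again bears two hydrogens and a methylene carbon, and this carbon carries a cyclopropyl group.

What happens to these atoms can be read off the drawing. The cyanomethyl member is drawn as `C[C:5](C)=[O+:1][O-:7].N#CCC[NH2:2]>>C[C:5](C)([O:1][OH:7])[NH:2]CCC#N`, and the cyclopropyl member runs alike. C5-N2 forms, N2-H2 breaks, O7-H2 forms, and C5-O1 drops to a single bond. The changed group stands on none of these atoms and next to none of them: the methylene carbon lies between it and N2.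

What does a group in this position do to the barrier? Energies are given in electronic energy at ωB97M-V/def2-TZVP//B3LYP-D3(BJ)/def2-SVP in the gas phase and a barrier is counted from the separated molecules, unless something else is named. In the calculation, from the cyclopropyl member to the cyanomethyl member the barrier in electronic energy above the separated molecules at ωB97M-V/def2-TZVP//B3LYP-D3(BJ)/def2-SVP in the gas phase goes up by 2.9 kcal/mol, from -6.3 kcal/mol to -3.4 kcal/mol.

What differs at the transition states, bond by bond? Bond orders are Wiberg bond orders in the IAO basis, at B3LYP-D3(BJ)/def2-SVP. The changed group stands on the amine side. The bonds to ask about next are C5-N2 and N2-H2. How far has each come in the two members? The two members are about the same in the mean share of their change in bond order that the three forming and breaking bonds have made, the share of its change in bond order that C5-N2 has made and the share of its change in bond order that N2-H2 has made, all at the transition state. Within each member the two bonds can be set side by side: at the transition state of the cyclopropyl member, C5-N2 is further along than N2-H2, and at the transition state of the cyanomethyl member, N2-H2 is less advanced than C5-N2. And where on the path does the saddle point stand? The transition state is early in both members.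

That leaves the bond at the end of the chain. How far has the hydrogen got towards O7? O7-H2 has covered 7% of the way to its product bond order at the transition state of the cyclopropyl member, and O7-H2 has covered 12% of the way to its product bond order at the transition state of the cyanomethyl member. Set beside the bonds at N2 in the cyclopropyl member, at the transition state of the cyclopropyl member, O7-H2 is less advanced than C5-N2, and at the transition state of the cyclopropyl member, N2-H2 and O7-H2 are about equally far along. The cyanomethyl member has its own pair of answers: at the transition state of the cyanomethyl member, O7-H2 is less advanced than C5-N2, and at the transition state of the cyanomethyl member, N2-H2 and O7-H2 are about equally far along.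

How evenly do the bonds change across the step? Computed for the two members, the synchronicity at the transition state of the cyclopropyl member, 0.49, is smaller than that at the transition state of the cyanomethyl member, 0.61.

Where does the step end? The products are `CC(C)(NCC1CC1)OO` and `CC(C)(NCCC#N)OO`. Between the two ends of the step, the reaction energy in electronic energy between the separate, relaxed molecules of the two sides at ωB97M-V/def2-TZVP//B3LYP-D3(BJ)/def2-SVP in the gas phase for the cyclopropyl member, -42.9 kcal/mol, and that for the cyanomethyl member, -43.8 kcal/mol, are about the same.

What do the two barriers come to with the energies of the geometry optimisation itself? Here the barrier in electronic energy above the separated molecules at B3LYP-D3(BJ)/def2-SVP in the gas phase for the cyclopropyl member, -9.7 kcal/mol, is lower than that for the cyanomethyl member, -6.3 kcal/mol.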